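Two molecules meet, and two different rings can come of it: what exactly differs between the two paths? The starting structures are the same on both, `[CH:2]#[N+:8][S-:6]` and `C[C:4](C)=[CH:5]c1ccoc1`. In the first, C2 is triply bonded to N8, and N8 carries S6, with a formal positive charge on N8 and a formal negative charge on S6. In the second, C4 bears two methyl groups and is doubly bonded to C5, and C5 bears the furan ring. The ends of the three-atom chain, C2 and S6, each need a carbon partner, and the pairing can go two ways.

On the path named methyl-bearing carbon at sulfur, `[CH:2]#[N+:8][S-:6].C[C:4](C)=[CH:5]c1ccoc1>>C[C:4]1(C)[S:6][N:8]=[CH:2][C@@H:5]1c1ccoc1`, the new bonds are C2-C5 and S6-C4. The product is `CC1(C)SN=C[C@@H]1c1ccoc1`. On the path named methyl-bearing carbon at carbon, `[CH:2]#[N+:8][S-:6].C[C:4](C)=[CH:5]c1ccoc1>>C[C:4]1(C)[CH:2]=[N:8][S:6][C@H:5]1c1ccoc1`, the new bonds are C2-C4 and S6-C5. The product is `C[C:4]1(C)[CH:2]=[N:8][S:6][C@H:5]1c1ccoc1`. Each product holds a five-membered ring of sulfur, nitrogen and three carbons. In both, the bond between C4 and C5 drops to a single bond, and the bond between C2 and N8 is drawn double.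

Three things have to be known. How far have the new bonds come at each transition state? How high is each barrier? Can the two paths be told apart at all?

Take the sulfur path, with C4 going to S6. How far apart are the atoms of its new bonds? The optimised structure has lengths of 2.17 Å for C2-C5 and 2.83 Å for S6-C4 at the transition state of the methyl-bearing carbon at sulfur path. The carbon path needs the same check, and its saddle point shows lengths of 2.19 Å for C2-C4 and 2.99 Å for S6-C5 at the transition state of the methyl-bearing carbon at carbon path.

A distance is one measure, and a second one is wanted. By bond order is meant the Wiberg bond order in the IAO basis, at B3LYP-D3(BJ)/def2-SVP. How far has each new bond come on the sulfur path? C2-C5 has covered 32% of the way to its product bond order at the transition state of the methyl-bearing carbon at sulfur path, and S6-C4 has covered 26% of the way to its product bond order. And on the carbon path? C2-C4 has covered 30% of the way to its product bond order at the transition state of the methyl-bearing carbon at carbon path, and S6-C5 has covered 20% of the way to its product bond order. Where does that place the saddle points? The transition state is early in both paths.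

Heights come next, and they need a stated footing: the level is ωB97M-V/def2-TZVP//B3LYP-D3(BJ)/def2-SVP in the gas phase and the energies are given in electronic energy, unless something else is named; a barrier is counted from the separated molecules. How high is each barrier? The barrier in electronic energy above the separated molecules at ωB97M-V/def2-TZVP//B3LYP-D3(BJ)/def2-SVP in the gas phase on the methyl-bearing carbon at carbon path, 12.4 kcal/mol, and that on the methyl-bearing carbon at sulfur path, 11.5 kcal/mol, are about the same. What separates the two? The barrier in electronic energy above the separated molecules at ωB97M-V/def2-TZVP//B3LYP-D3(BJ)/def2-SVP in the gas phase of the methyl-bearing carbon at sulfur path and that of the methyl-bearing carbon at carbon path lie 0.9 kcal/mol apart, which counts as about the same. Can the paths be ranked on that gap? The methyl-bearing carbon at sulfur path and the methyl-bearing carbon at carbon path lie too close to name a winner.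

A sceptic still asks about the far end of each path. The reaction energy in electronic energy between the separate, relaxed molecules of the two sides at ωB97M-V/def2-TZVP//B3LYP-D3(BJ)/def2-SVP in the gas phase on the methyl-bearing carbon at carbon path, -51.0 kcal/mol, and that on the methyl-bearing carbon at sulfur path, -51.5 kcal/mol, are about the same. One last check remains: what does the method used for the geometries give for the two barriers? The barrier in electronic energy above the separated molecules at B3LYP-D3(BJ)/def2-SVP in the gas phase on the methyl-bearing carbon at carbon path, 7.0 kcal/mol, and that on the methyl-bearing carbon at sulfur path, 6.8 kcal/mol, are about the same.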